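`Cl[C:5]1=[CH:2][CH:7]=[CH:3]CC1.NC(=O)[CH:4]=[CH2:6]`

A chlorine atom sits on C5 and an amide group on C4 in the reaction `Cl[C:5]1=[CH:2][CH:7]=[CH:3]CC1.NC(=O)[CH:4]=[CH2:6]>>NC(=O)[C@@H:4]1[C@:5]2(Cl)CC[C@@H:3]([CH:7]=[CH:2]2)[CH2:6]1`. The step drawn here, read from left to right, is a Diels-Alder reaction. The chlorinated molecule, `Cl[C:5]1=[CH:2][CH:7]=[CH:3]CC1`, is a cyclohexadiene: a ring of six carbons that holds two double bonds, C5-C2 and C7-C3, joined through the single bond C2-C7. C5, one end of this diene, carries the chlorine and a ring methylene group. C3, the other end, carries one hydrogen and a ring methylene group. These two methylene groups are bonded to each other and link C3 and C5 around the back of the ring. C2 and C7, the inner carbons of the diene, each carry one hydrogen. The other molecule, `[CH2:6]=[CH:4]C(N)=O`, is acrylamide, and its double bond is C4-C6. C4 carries one hydrogen and the amide group, and C6 is a methylene end with two hydrogens. Two bonds form: C5-C4 and C3-C6. The chlorine-bearing end of the diene meets the amide-bearing carbon, and C3 meets the methylene end. C5-C2 drops to a single bond, C7-C3 drops to a single bond, and C4-C6 drops to a single bond. C2-C7 rises to a double bond. The transition state is exo, with the amide carbonyl group s-cis to the C4-C6 double bond, and its reacting atoms form a ring of six atoms. The product, `NC(=O)[C@H:4]1[CH2:6][C@@H:3]2[CH:7]=[CH:2][C@@:5]1(Cl)CC2`, is bicyclic: C5 and C3 are now bridgeheads tied by three two-carbon bridges, with C2-C7 as the one double bond in the skeleton. C5 now bears the chlorine and three carbons, and C4 bears the amide group, one hydrogen and two ring carbons. Geometries from B3LYP-D3(BJ)/def2-SVP; on them electronic energies in the gas phase, barriers from the separated molecules. At M06-2X/def2-TZVP this step's barrier is 15.7 kcal/mol, at ωB97M-V/def2-TZVP 16.9 kcal/mol: a move by +1.2 kcal/mol. In its class, 3,831 steps computed alike, the same change comes to +0.7 kcal/mol in the median and to between -0.2 kcal/mol and +1.2 kcal/mol in eight of ten: this step lies at the upper edge of that span. In eight of ten or more of these steps the class's median, added to the barrier at M06-2X/def2-TZVP, gave the barrier at ωB97M-V/def2-TZVP to within 0.9 kcal/mol: on a next step of the class computed alike allow for that much. Tried on this step: 16.4 kcal/mol expected, 16.9 kcal/mol found at ωB97M-V/def2-TZVP: off by 0.5 kcal/mol, inside the allowance.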